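`O=[S:2]1(=O)[CH2:1][CH:5]=[C:4](C2CCCC2)[CH2:8]1`

The sulfur atom S2 carries two oxygens and sits in a five-membered ring, bonded to the two methylene carbons C1 and C8. C4 is joined to C8 and bears the cyclopentyl group, while C5, its partner in the ring double bond, carries one hydrogen. What has to happen for sulfur dioxide to leave? C1-S2 breaks and C8-S2 breaks. C1-C5 rises to a double bond, C4-C8 rises to a double bond, and C5-C4 drops to a single bond. The organic product is the diene `C=CC(=C)C1CCCC1`, with the cyclopentyl group still on its internal carbon.

What would that cost? The forecaster reasoned that the two carbon-sulfur bonds would break in one concerted motion. It expected both to have to lengthen considerably before the conjugation of the diene was established. The developing pi system should offset that stretching only partly. For the two sides of the reaction, the forecaster expected a positive electronic energy, with the two sigma bonds worth more than the one pi bond gained.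

Before any height means anything, its terms must be stated. What follows is electronic energy at ωB97M-V/def2-TZVP on geometries from B3LYP-D3(BJ)/def2-SVP in the gas phase wherever nothing else is named, with each barrier counted from the reactant at its lowest located minimum.

How high, then, is the saddle point? The calculation arrives at a 34.6 kcal/mol barrier in electronic energy above the reactant at its lowest located minimum at ωB97M-V/def2-TZVP//B3LYP-D3(BJ)/def2-SVP in the gas phase. The blind forecast of 35.0 kcal/mol for the barrier in electronic energy above the reactant at its lowest located minimum at ωB97M-V/def2-TZVP//B3LYP-D3(BJ)/def2-SVP in the gas phase came out 0.4 kcal/mol too high, which counts as a hit.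

And what separates the two sides? For the relaxed products, the answer is a reaction energy of 19.7 kcal/mol in electronic energy between the separate, relaxed molecules of the two sides at ωB97M-V/def2-TZVP//B3LYP-D3(BJ)/def2-SVP in the gas phase. The blind forecast of 17.0 kcal/mol for the reaction energy in electronic energy between the separate, relaxed molecules of the two sides at ωB97M-V/def2-TZVP//B3LYP-D3(BJ)/def2-SVP in the gas phase came out 2.7 kcal/mol too low.

Is one barrier enough, though? Each kind of energy has to be asked in turn. Zero-point energy is the vibrational energy that a molecule keeps even in its lowest state. Counting it, the step stands at a 32.8 kcal/mol barrier in electronic energy with zero-point energy above the reactant at its lowest located minimum at ωB97M-V/def2-TZVP//B3LYP-D3(BJ)/def2-SVP in the gas phase. The enthalpy version is a 33.1 kcal/mol barrier in enthalpy above the reactant at its lowest located minimum at ωB97M-V/def2-TZVP//B3LYP-D3(BJ)/def2-SVP in the gas phase. Free energy comes next, as a 32.6 kcal/mol barrier in free energy (harmonic, 1 atm) above the reactant at its lowest located minimum at ωB97M-V/def2-TZVP//B3LYP-D3(BJ)/def2-SVP in the gas phase. What of the standard state? The answer there is a 32.6 kcal/mol barrier in free energy (harmonic, 1 M) above the reactant at its lowest located minimum at ωB97M-V/def2-TZVP//B3LYP-D3(BJ)/def2-SVP in the gas phase. The low modes can be handled another way, which gives a 32.4 kcal/mol barrier in free energy (low modes after Grimme, 1 atm) above the reactant at its lowest located minimum at ωB97M-V/def2-TZVP//B3LYP-D3(BJ)/def2-SVP in the gas phase. Its counterpart for the other standard state is a 32.4 kcal/mol barrier in free energy (low modes after Grimme, 1 M) above the reactant at its lowest located minimum at ωB97M-V/def2-TZVP//B3LYP-D3(BJ)/def2-SVP in the gas phase.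

One question remains: how much hangs on the functional and basis set applied to those structures? On the geometries optimised at B3LYP-D3(BJ)/def2-SVP, the saddle point's and those of the minima on both sides, the barrier in electronic energy above the reactant at its lowest located minimum in the gas phase comes to 19.2 kcal/mol at B3LYP-D3(BJ)/def2-SVP, 32.6 kcal/mol at M06-2X/def2-TZVP, 30.0 kcal/mol at ωB97X-D/6-311+G(d,p) and 34.6 kcal/mol at ωB97M-V/def2-TZVP. Measured from the geometry's own level, the first comparison runs as follows: set against B3LYP-D3(BJ)/def2-SVP, M06-2X/def2-TZVP//B3LYP-D3(BJ)/def2-SVP raises the barrier, counted from the reactant at its lowest located minimum, by 13.4 kcal/mol, both in electronic energy in the gas phase. For the other one, set against B3LYP-D3(BJ)/def2-SVP, ωB97X-D/6-311+G(d,p)//B3LYP-D3(BJ)/def2-SVP raises the barrier, counted from the reactant at its lowest located minimum, by 10.7 kcal/mol, both in electronic energy in the gas phase.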